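Let us put one ring on the board and ask what it can do. We write it `CC[C@@:8]1(c2ccc(F)cc2)[CH2:7][C:2](=O)[O:3]1` for the first path and `CC[C@:8]1(c2ccc(F)cc2)[CH2:7][C:2](=O)[O:3]1` for the second. These two drawings are mirror images, and either enantiomer can take either path. Four atoms make up the ring: three carbons and one oxygen. C8 carries the ethyl group and the fluorophenyl group, C7 is the methylene, C2 is the carbonyl carbon, and O3 is the ring oxygen.

Both paths begin here, and each breaks two bonds of the ring. What differs is the pair of bonds, and the two pairs lie on opposite edges of the ring.

Take the loss of a ketene. C7-C8 breaks and O3-C2 breaks. C7-C2 rises to a double bond, and C8-O3 rises to a double bond. On the board this reads `CC[C@@:8]1(c2ccc(F)cc2)[CH2:7][C:2](=O)[O:3]1>>CC[C:8](c1ccc(F)cc1)=[O:3].O=[C:2]=[CH2:7]`. The pieces that come away are the ketone `CCC(=O)c1ccc(F)cc1` and the ketene `C=C=O`.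

Now take the loss of carbon dioxide, where the other pair goes. C7-C2 breaks and C8-O3 breaks. C7-C8 rises to a double bond, and O3-C2 rises to a double bond. We write this one as `CC[C@:8]1(c2ccc(F)cc2)[CH2:7][C:2](=O)[O:3]1>>CC[C:8](c1ccc(F)cc1)=[CH2:7].O=[C:2]=[O:3]`. The pieces that come away are the alkene `C=C(CC)c1ccc(F)cc1` and carbon dioxide, `O=C=O`.

That leaves us a few open questions. How far has each pair of bonds come at its transition state? Do the two bonds of a pair move evenly? How high is each barrier, and what separates the two saddle points? We take them in turn.

We begin with the bonds, and a word on the scales we use: the charges are IAO charges and the bond orders are of Wiberg's kind, in the IAO basis, at B3LYP-D3(BJ)/def2-SVP. Following the ketene path up to its saddle point, we find that the two breaking bonds have made 56% of their change in bond order on average at the transition state of the loss of a ketene path. Within that pair, at the transition state of the loss of a ketene path, O3-C2 is less advanced than C7-C8.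

Now we go back to the ring and follow the other path up. In the calculation, the two breaking bonds have made 57% of their change in bond order on average at the transition state of the loss of carbon dioxide path. Within this second pair, at the transition state of the loss of carbon dioxide path, C8-O3 is further along than C7-C2. Where do the two saddle points stand along their paths? The transition state is central in both paths.

Next come the heights, with a word on how we count them: barriers are counted from the reactant at its lowest located minimum; unless something else is named they are given in electronic energy, in the gas phase, at ωB97M-V/def2-TZVP//B3LYP-D3(BJ)/def2-SVP. Setting the two paths side by side, we have this: from the loss of a ketene path to the loss of carbon dioxide path the barrier in electronic energy above the reactant at its lowest located minimum at ωB97M-V/def2-TZVP//B3LYP-D3(BJ)/def2-SVP in the gas phase goes down by 16.6 kcal/mol, from 54.3 kcal/mol to 37.7 kcal/mol. The loss of carbon dioxide path is favoured over the loss of a ketene path, of the paths computed.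

What about the two product sides, once everything has separated? The reaction energy in electronic energy between the separate, relaxed molecules of the two sides at ωB97M-V/def2-TZVP//B3LYP-D3(BJ)/def2-SVP in the gas phase on the loss of carbon dioxide path, -6.1 kcal/mol, is lower than that on the loss of a ketene path, 26.7 kcal/mol. And what do the two barriers look like with the energies taken at the level of the geometries? The barrier in electronic energy above the reactant at its lowest located minimum at B3LYP-D3(BJ)/def2-SVP in the gas phase on the loss of a ketene path, 47.5 kcal/mol, is higher than that on the loss of carbon dioxide path, 31.1 kcal/mol.

Let us turn to what sets the two saddle points apart, one question at a time. How even are the two bond changes on each path? The synchronicity at the transition state of the loss of carbon dioxide path, 0.51, is smaller than that at the transition state of the loss of a ketene path, 0.73.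

Then we go round the ring atom by atom, looking at where the charge sits. We begin at the carbon with the ethyl group: the charge on C8 at the transition state of the loss of carbon dioxide path, 0.23 e, is more negative than that at the transition state of the loss of a ketene path, 0.35 e. On to the ring oxygen: the charge on O3 at the transition state of the loss of carbon dioxide path, -0.55 e, is more negative than that at the transition state of the loss of a ketene path, -0.38 e. The carbonyl carbon comes next: the charge on C2 at the transition state of the loss of a ketene path, 0.45 e, is more negative than that at the transition state of the loss of carbon dioxide path, 0.55 e. That leaves the methylene: the charge on C7 at the transition state of the loss of a ketene path, -0.46 e, is more negative than that at the transition state of the loss of carbon dioxide path, -0.36 e.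

Does the barrier go along with the charge on C7?

In this pair the lower barrier in electronic energy above the reactant at its lowest located minimum at ωB97M-V/def2-TZVP//B3LYP-D3(BJ)/def2-SVP in the gas phase goes with the less negative charge on C7 at the transition state.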